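The reactant `C[C@H]1C=C(c2ccccc2F)CS1(=O)=O` is a five-membered cyclic sulfone. In the labelled drawing, `C[C@H:9]1[CH:3]=[C:2](c2ccccc2F)[CH2:6][S:4]1(=O)=O`, S4 carries two oxygens and is bonded to C9 and C6. C9 bears the methyl group and one hydrogen, while C6 is a methylene end with hydrogens alone. C2 bears the fluorophenyl ring. C3, a ring carbon with one hydrogen, stands between C9 and C2 and is joined to C2 by the drawn double bond.

The reaction as drawn for the E-alkene path is `C[C@H:9]1[CH:3]=[C:2](c2ccccc2F)[CH2:6][S:4]1(=O)=O>>C/[CH:9]=[CH:3]/[C:2](c1ccccc1F)=[CH2:6].O=[S:4]=O`. Sulfur leaves as sulfur dioxide, `O=[S:4]=O`, and the four carbons stay behind as a diene. C9-S4 and C6-S4 break in the same step. C9-C3 rises to a double bond, C2-C6 rises to a double bond, and C3-C2 drops to a single bond. The two paths share this list of bond changes. The fork lies in the geometry about C9-C3 in the diene: the E-alkene path ends in `C=C(/C=C/C)c1ccccc1F`, the Z-alkene path in `C=C(/C=C\C)c1ccccc1F`.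

From the structures the forecaster reasoned that the two paths would differ only in the sense in which C9 would turn as its bond to sulfur stretched. It reasoned that a methyl group turning outward would give the E-alkene and one turning inward the Z-alkene. The forecaster expected that an inward methyl group would be pushed toward the departing sulfur dioxide and the C6 methylene, and that it would begin to approach the aryl-bearing C2. The forecaster thought that the fluorophenyl group on C2 would sharpen this preference. The forecaster expected that the E-alkene path would have the lower barrier. It also judged that the gap would be of the size usual for a methyl group forced inward beside a substituted internal carbon.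

Energies are given in electronic energy at ωB97M-V/def2-TZVP//B3LYP-D3(BJ)/def2-SVP in the gas phase, unless something else is named, and a barrier is counted from the reactant at its lowest located minimum. The blind forecast that the E-alkene path would have the lower barrier holds: the barrier in electronic energy above the reactant at its lowest located minimum at ωB97M-V/def2-TZVP//B3LYP-D3(BJ)/def2-SVP in the gas phase on the Z-alkene path, 38.8 kcal/mol, is higher than that on the E-alkene path, 32.6 kcal/mol. Turning to the size of the separation, the blind forecast of 4.0 kcal/mol for the gap by which the E-alkene path would lie below the other, both barriers taken in electronic energy above the reactant at its lowest located minimum at ωB97M-V/def2-TZVP//B3LYP-D3(BJ)/def2-SVP in the gas phase, came out 2.2 kcal/mol too small. The E-alkene path is favoured over the Z-alkene path, of the paths computed, and the barrier in electronic energy above the reactant at its lowest located minimum at ωB97M-V/def2-TZVP//B3LYP-D3(BJ)/def2-SVP in the gas phase of the Z-alkene path lies 6.2 kcal/mol above that of the E-alkene path.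

The structures at the saddle points come next, and the charges are IAO charges and the bond orders are of Wiberg's kind, in the IAO basis, at B3LYP-D3(BJ)/def2-SVP. Along the reaction coordinate, the transition state is central in both paths. Within the E-alkene path the two breaking bonds can be told apart: at the E-alkene transition state, C6-S4 is less advanced than C9-S4. Across the pair of paths, the two paths are about the same in the mean share of their change in bond order that the two breaking bonds have made, the charge on C9, the charge on C6 and the synchronicity, all at the transition state. One further atom can be set side by side, the sulfur on its way out: the calculation shows S4 with a charge of 1.51 e at the E-alkene transition state, beside S4 with a charge of 1.49 e at the Z-alkene transition state.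

The end points of the two paths come in here: the reaction energy in electronic energy between the separate, relaxed molecules of the two sides at ωB97M-V/def2-TZVP//B3LYP-D3(BJ)/def2-SVP in the gas phase on the E-alkene path, 18.3 kcal/mol, is lower than that on the Z-alkene path, 21.1 kcal/mol. Last comes a second reading of the same pair of barriers: the barrier in electronic energy above the reactant at its lowest located minimum at B3LYP-D3(BJ)/def2-SVP in the gas phase on the E-alkene path, 19.8 kcal/mol, is lower than that on the Z-alkene path, 24.1 kcal/mol.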